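The dipole `[CH2-]/[N+](C)=C\C#N` and the alkyne `CC#CBr` combine as `C/[N+:5]([CH2-:2])=[CH:8]/C#N.C[C:6]#[C:7]Br>>C[N:5]1[CH2:2][C:7](Br)=[C:6](C)[C@@H:8]1C#N`. The dipole runs from the methylene carbon C2 through N5, which bears a methyl group, to C8. In the alkyne, C6 bears a methyl group and C7 bears bromine. The bonds C8-C6 and C2-C7 form, and the drawn product `CC1=C(Br)CN(C)[C@H]1C#N` is a ring of five atoms. The second reaction, `C/[N+:5]([CH2-:2])=[CH:8]/C.C[C:6]#[C:7]Br>>C[N:5]1[CH2:2][C:7](Br)=[C:6](C)[C@@H:8]1C`, starts from `[CH2-:2]/[N+:5](C)=[CH:8]\C` and ends at `C[C:6]1=[C:7](Br)[CH2:2][N:5](C)[C@H:8]1C`. The one change is the group on C8, cyano in one case and methyl in the other. It sits directly on an atom that receives a new bond.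

The forecaster reasoned that a cyano group would draw the negative charge of the dipole onto itself and leave a stabilised, delocalised dipole with a lowered highest occupied orbital. The methyl dipole was expected to keep its charge on the carbon ends and to act as a strong nucleophile. The forecaster judged the bromoalkyne to be only a mildly electron-poor partner, so that donation from the dipole into the alkyne should govern the step. The cyano dipole was also expected to give up more delocalisation energy on distortion. From this the forecaster expected the methyl member to have the lower barrier, by a moderate margin.

For what follows, energies are given in electronic energy at ωB97M-V/def2-TZVP//B3LYP-D3(BJ)/def2-SVP in the gas phase, unless something else is named, and a barrier is counted from the complex of the two partners. On the order of the two members, the blind forecast that the methyl member would have the lower barrier holds: the barrier in electronic energy above the complex of the two partners at ωB97M-V/def2-TZVP//B3LYP-D3(BJ)/def2-SVP in the gas phase for the cyano member, 10.1 kcal/mol, is higher than that for the methyl member, 6.0 kcal/mol. The barrier in electronic energy above the complex of the two partners at ωB97M-V/def2-TZVP//B3LYP-D3(BJ)/def2-SVP in the gas phase of the methyl member lies 4.1 kcal/mol below that of the cyano member. As to the size of that difference, the blind forecast of 3.0 kcal/mol for the gap by which the methyl member would lie below the other, both barriers taken in electronic energy above the complex of the two partners at ωB97M-V/def2-TZVP//B3LYP-D3(BJ)/def2-SVP in the gas phase, came out 1.1 kcal/mol too small, which counts as a hit.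

The transition states come next, and bond orders are Wiberg bond orders in the IAO basis, at B3LYP-D3(BJ)/def2-SVP. In the calculation, the transition state is early in both members. The varied group stands on C8, and the bond to ask about there is C8-C6. On that bond, the two members are about the same in the mean share of their change in bond order that the two forming bonds have made and the share of its change in bond order that C8-C6 has made, all at the transition state. At the other end of the dipole, the share of its change in bond order that C2-C7 has made at the transition state of the methyl member, 18%, is smaller than that at the transition state of the cyano member, 24%. Within the methyl case, at the transition state of the methyl member, C2-C7 and C8-C6 are about equally far along. For the evenness of all the bond changes, the synchronicity at the transition state of the methyl member, 0.89, is larger than that at the transition state of the cyano member, 0.79. At the far end of the path, the reaction energy in electronic energy between the minima at the two ends of the path at ωB97M-V/def2-TZVP//B3LYP-D3(BJ)/def2-SVP in the gas phase for the cyano member, -76.0 kcal/mol, is higher than that for the methyl member, -88.0 kcal/mol. The geometry's own level remains: the optimised structures give an 8.5 kcal/mol barrier in electronic energy above the complex of the two partners at B3LYP-D3(BJ)/def2-SVP in the gas phase for the cyano member. The other reaction comes to a 4.3 kcal/mol barrier in electronic energy above the complex of the two partners at B3LYP-D3(BJ)/def2-SVP in the gas phase for the methyl member.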